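Two bonds have to be made in `C/[N+:9]([O-:1])=[CH:6]/C1CC1.CS[C:3]#[C:4]C>>CS[C:3]1=[C:4](C)[O:1][N:9](C)[C@H:6]1C1CC1`: C6-C3 and O1-C4. Neither partner loses an atom, and no link between atoms has to break as drawn. The step drawn here, read from left to right, is a 1,3-dipolar cycloaddition of a nitrone to an alkyne.

On the left, C6 is doubly bonded to N9, which carries a formal positive charge, a methyl group and O1, the atom with the formal negative charge. C6 also holds the cyclopropyl group. In the second molecule, C3 and C4 are joined by a triple bond; C3 carries the methylsulfanyl group and C4 a methyl group. On the right, both formal charges are gone, C6-N9 drops to a single bond, and C3-C4 is a double bond. The atoms C3, C4, O1, N9 and C6 now make up a five-membered ring. The transition state has the reacting atoms in a ring of five atoms.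

The saddle point and the minima on both sides were optimised at B3LYP-D3(BJ)/def2-SVP; every other level in this account is a single point on those structures. How high is the barrier at the optimisation level? What does each single point give for this saddle point? And how far does each of them stand from the optimisation level?

Energies are given in electronic energy at B3LYP-D3(BJ)/def2-SVP in the gas phase and a barrier is counted from the separated molecules, unless something else is named. The optimised structures give a 6.4 kcal/mol barrier above the separated molecules, in electronic energy at B3LYP-D3(BJ)/def2-SVP in the gas phase. The series of single points opens with an 8.3 kcal/mol barrier above the separated molecules, in electronic energy at M06-2X/6-31G(d)//B3LYP-D3(BJ)/def2-SVP in the gas phase. Next comes a 10.9 kcal/mol barrier above the separated molecules, in electronic energy at M06-2X/6-311+G(d,p)//B3LYP-D3(BJ)/def2-SVP in the gas phase. The series closes with a 10.1 kcal/mol barrier above the separated molecules, in electronic energy at PBE0-D3(BJ)/def2-TZVP//B3LYP-D3(BJ)/def2-SVP in the gas phase.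

Now the energy of the whole step, from the two reactants to the ring. The optimised minima give a reaction energy that comes to -51.2 kcal/mol between the separate, relaxed molecules of the two sides, in electronic energy at B3LYP-D3(BJ)/def2-SVP in the gas phase. The single points, in the same sequence, open with a reaction energy that comes to -57.4 kcal/mol between the separate, relaxed molecules of the two sides, in electronic energy at M06-2X/6-31G(d)//B3LYP-D3(BJ)/def2-SVP in the gas phase. The second entry is a reaction energy that comes to -51.2 kcal/mol between the separate, relaxed molecules of the two sides, in electronic energy at M06-2X/6-311+G(d,p)//B3LYP-D3(BJ)/def2-SVP in the gas phase. The third is a reaction energy that comes to -50.7 kcal/mol between the separate, relaxed molecules of the two sides, in electronic energy at PBE0-D3(BJ)/def2-TZVP//B3LYP-D3(BJ)/def2-SVP in the gas phase.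

How far does each single-point barrier stand from the barrier of the optimisation level? Taking the levels in the same sequence, from B3LYP-D3(BJ)/def2-SVP to M06-2X/6-31G(d)//B3LYP-D3(BJ)/def2-SVP the barrier, counted from the separated molecules, rises by 1.9 kcal/mol; both barriers are in electronic energy in the gas phase. For the second single point, from B3LYP-D3(BJ)/def2-SVP to M06-2X/6-311+G(d,p)//B3LYP-D3(BJ)/def2-SVP the barrier, counted from the separated molecules, rises by 4.5 kcal/mol; both barriers are in electronic energy in the gas phase. For the third, from B3LYP-D3(BJ)/def2-SVP to PBE0-D3(BJ)/def2-TZVP//B3LYP-D3(BJ)/def2-SVP the barrier, counted from the separated molecules, rises by 3.7 kcal/mol; both barriers are in electronic energy in the gas phase.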